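`C[C:6](C)=[CH2:10].O=[N+]([O-])c1cccc([C:8](=[O:4])[O:7][OH:5])c1`

C10-O5, C6-O5 and H5-O4 have to be made, and O5-H5 and O5-O7 have to be broken, in `C[C:6](C)=[CH2:10].O=[N+]([O-])c1cccc([C:8](=[O:4])[O:7][OH:5])c1>>C[C:6]1(C)[CH2:10][O:5]1.O=[N+]([O-])c1cccc([C:8]([OH:4])=[O:7])c1`. The step drawn here, read from left to right, is an epoxidation of an alkene by a peracid (the Prilezhaev reaction). The alkene is `[CH2:10]=[C:6](C)C`: C6 and C10 are joined by a double bond, C6 carries two methyl groups and no hydrogen, and C10 is a methylene end with two hydrogens. The peracid is `[O:4]=[C:8]([O:7][OH:5])c1cccc([N+](=O)[O-])c1`. Its benzene ring carries two groups in a meta relation: a nitro group, drawn with a positively charged nitrogen and one negatively charged oxygen, and the peracid group. In the peracid group, C8 stands on the ring and holds O4 by a double bond and O7 by a single bond. O7 is bonded to O5, and O5 holds H5. O5 carries no bond to carbon at the start. Neither the methyl groups nor the nitro group takes part in any bond change; every change lies among C6, C10, C8, O4, O5, O7 and H5. O5 leaves O7 and H5 and bonds to both C6 and C10, and C10-C6 drops to a single bond. H5 ends on O4, a different oxygen from the one that held it. C8-O4 drops to a single bond, and O7-C8 rises to a double bond. New in the products are a three-membered ring of C6, C10 and O5, the epoxide, and a carboxylic acid group at C8 on the nitro-substituted benzene ring. Electronic energies in the gas phase, barriers from the separated molecules; both levels on geometries from B3LYP-D3(BJ)/def2-SVP. At B3LYP-D3(BJ)/def2-SVP this step's barrier is 8.0 kcal/mol, at B3LYP-D3(BJ)/def2-TZVP 9.1 kcal/mol: a move by +1.1 kcal/mol. Its class, 149 steps computed alike, has a median of +1.9 kcal/mol for that change, with eight of ten from +0.8 kcal/mol to +3.1 kcal/mol: this step lies inside that span. A next step of this class computed alike: its barrier at B3LYP-D3(BJ)/def2-SVP plus the class's median, give or take 1.2 kcal/mol, is what to expect at B3LYP-D3(BJ)/def2-TZVP: it held in eight of ten or more of these steps. On this step itself 8.0 kcal/mol with the median added gives 9.9 kcal/mol, 0.8 kcal/mol from the 9.1 kcal/mol at B3LYP-D3(BJ)/def2-TZVP: within that allowance.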